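On seeing `C=NN=C` and `CC(N)O` side by side, the forecaster thought of a hydrogenation handed from one molecule to the other. The drawn structures allow the bookkeeping to be done without any program. In the reactant `N[CH:7](O)[CH3:5]`, C7 carries an amino group, a hydroxyl group and the hydrogen H7, and its neighbour C5 is a methyl carbon that holds H5. In the reactant `C=N[N:4]=[CH2:8]`, N4 and C8 are joined by a double bond. In the products `N[C:7](O)=[CH2:5]` and `C=N[NH:4][CH3:8]`, both hydrogens sit on the other molecule. C7-H7 breaks and C5-H5 breaks. H7-N4 forms and H5-C8 forms. C7-C5 rises to a double bond, and C8-N4 drops to a single bond. The six reacting atoms form a ring of six at the transition state.

The forecaster reasoned that the two heteroatom groups should make C7 a willing giver of H7. It reasoned that H5 would have to come off a methyl carbon with no such help, and that this loss should be costly. The forecaster argued that four bonds would have to reorganise at once, so the barrier was expected to reflect that demand. The forecaster judged that both products would keep some conjugation, so the two sides should roughly balance in energy. From that balance the forecaster concluded that the transition state should be central, with both breaking bonds expected to be stretched yet still present. The forecaster thought that the two transfers would differ in extent. It reasoned that the hydrogen on the methyl carbon would need to be pushed further than H7, so that C7-H7 should be the shorter of the two breaking bonds at the transition state.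

Geometry is the place to begin. At the saddle point the calculation gives 1.58 Å for H5-C8 and 1.15 Å for H7-N4 and 1.25 Å for C5-H5 and 1.52 Å for C7-H7 at the transition state. For the two breaking bonds set against each other, C7-H7 at the transition state, 1.52 Å, is longer than C5-H5, 1.25 Å. The forecaster's guess that C7-H7 would be the shorter of the two does not hold.

Distances alone leave open what share of its change each bond has made, and for that bond orders are needed; charges are IAO charges and bond orders are Wiberg bond orders in the IAO basis, at B3LYP-D3(BJ)/def2-SVP on the data set's geometries. The calculation finds that the bond order of C7-H7 at the transition state, 0.28, is smaller than that of C5-H5, 0.63, and on the forming side the bond order of H5-C8 at the transition state, 0.32, is smaller than that of H7-N4, 0.63. Expressed as shares of the change between reactant and product, C7-H7 has made 70% of its change in bond order at the transition state, and C5-H5 has made 34% of its change in bond order. For the two new bonds, H7-N4 has made 70% of its change in bond order, and H5-C8 has made 33% of its change in bond order. Comparing the H7 transfer with the H5 transfer, at the transition state, C7-H7 is further along than C5-H5, and at the transition state, H7-N4 is further along than H5-C8. The two remaining bonds of the ring appear in the calculation as C7-C5 with a bond order of 1.23 at the transition state and C8-N4 with a bond order of 1.28. The charges on the two hydrogens come out as H7 with a charge of 0.21 e and H5 with a charge of 0.12 e. As an average over the ring, the four forming and breaking bonds have made 52% of their change in bond order on average.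

The energies need their convention stated once: the level is B3LYP-D3/TZVP in the gas phase and the energies are given in electronic energy, unless something else is named; a barrier is counted from the separate reactants, each as the data set optimised it on its own. The energies are the RGD1 data set's own, at B3LYP-D3/TZVP; the set assigned the saddle point to this reaction with a trained classifier and reports no path followed from it at a DFT level; bond orders and charges are ours, at B3LYP-D3(BJ)/def2-SVP on the data set's geometries. What is shown, then, is a saddle point with its geometry and its energy, beside the two sides of the reaction. For the forward direction the calculation gives a barrier of 51.3 kcal/mol in electronic energy at B3LYP-D3/TZVP in the gas phase (above the separate reactants, each as the data set optimised it on its own). The balance between the two sides is given as a reaction energy of 0.7 kcal/mol in electronic energy at B3LYP-D3/TZVP in the gas phase (between the molecules of the two sides, each as the data set optimised it on its own). For the way back the calculation gives a reverse barrier of 50.5 kcal/mol in electronic energy at B3LYP-D3/TZVP in the gas phase (above the separate products, each as the data set optimised it on its own).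

The guesses can now be taken one by one. On the position of the saddle point, the blind forecast that the transition state would be central holds: the saddle point is central. On the height, the blind forecast of 37.0 kcal/mol for the barrier in electronic energy at B3LYP-D3/TZVP in the gas phase (above the separate reactants, each as the data set optimised it on its own) came out 14.3 kcal/mol too low. On the methyl hydrogen, the blind forecast of 1.46 Å for C5-H5 at the transition state came out 0.21 Å too long. On the hydrogen at C7, the forecast of 1.33 Å for C7-H7 came out 0.19 Å too short. A second calculation, at the more reliable ωB97M-V/def2-TZVP//B3LYP-D3(BJ)/def2-SVP and with each molecule at its lowest located minimum, gives this step a forward barrier of 58.8 kcal/mol.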